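`Br[c:9]1[cH:4][cH:3]o[cH:7]1.O=C[CH:2]=[CH2:1]>>O=C[C@@H:2]1[C@@H:3]2O[C@@H:7]([C:9](Br)=[CH:4]2)[CH2:1]1`

`Br[c:9]1[cH:4][cH:3]o[cH:7]1.CNC(=O)[CH:2]=[CH2:1]>>CNC(=O)[C@H:2]1[C@H:3]2O[C@H:7]([C:9](Br)=[CH:4]2)[CH2:1]1`

Each of the two reactions drawn here, read from left to right, is a Diels-Alder reaction.

One swap separates the two: the formyl member carries a formyl group on C2 of the alkene, and the methylcarbamoyl member carries a methylcarbamoyl group there, a carbonyl carbon bonded to C2 and to a nitrogen that bears one methyl and one hydrogen. Both members start from the same bromofuran: a five-membered ring of one oxygen and four carbons, with C3 and C7 each bonded to the ring oxygen, C4 next to C3, and C9, the carbon with the bromine, between C4 and C7. The partner in each member is a terminal alkene, C2 double-bonded to the methylene end C1. Two bonds form in both: C3-C2 and C7-C1. No bond breaks. As drawn, C2-C1 drops to a single bond, C3-C4 and C9-C7 each drop to a single bond, and C4-C9 rises to a double bond. The changed group sits directly on a reacting atom: C2, which gains the bond to C3. Each product is a bicycle: a six-membered carbon ring C3, C2, C1, C7, C9, C4, with the furan oxygen bridging C3 and C7, bromine still on C9, and the formyl or methylcarbamoyl group on C2.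

Either member's barrier starts from the separated molecules; a gap is called only where it is larger than 1.0 kcal/mol; the energies in both media rest on the geometries optimised in the gas phase; every barrier below is an electronic energy at B3LYP-D3(BJ)/def2-SVP. The members are compared by their exo transition states, and the endo ones are left out.

The barriers in the gas phase are 12.9 kcal/mol for the formyl member and 14.7 kcal/mol for the methylcarbamoyl member; the gap is 1.8 kcal/mol, and the lower barrier is the formyl member's.

In a conductor-like polarizable continuum model of toluene one finds a barrier of 12.3 kcal/mol for the formyl member and of 14.9 kcal/mol for the methylcarbamoyl member, a gap of 2.6 kcal/mol with the formyl member as the lower.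

Between the gas phase and the conductor-like model of toluene the two barriers move by -0.6 kcal/mol (the formyl member) and +0.2 kcal/mol (the methylcarbamoyl member); with its sign, as the methylcarbamoyl member's barrier less the formyl member's, the gap reads +1.8 kcal/mol and then +2.6 kcal/mol: a move of 0.8 kcal/mol.

With 3,493 pairs of 3,736 reactions of this class counted, the sizes of the moves have these medians: 0.4 kcal/mol for a barrier, 0.2 kcal/mol for a gap; for eight of ten gaps the move is 0.5 kcal/mol or less; the order that is called in the gas phase, in 2,041 pairs, stands in the conductor-like model of toluene in 1,891, is turned round in none and is too close to call in 150; this pair is one of those counted.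

With a further pair of the class in view, what the gap is in the gas phase serves as the estimate in the conductor-like model of toluene, and 0.5 kcal/mol is what eight of ten keep within; against a gap's 0.2 kcal/mol, a barrier's own median move is 0.4 kcal/mol: twice as much or more; how true the continuum model is lies outside these numbers.

With 0.8 kcal/mol, the move of this pair's gap lies beyond the 0.5 kcal/mol that eight of ten keep; the order of the two holds, with the formyl member the lower in the gas phase as in the conductor-like model of toluene.

How often such an estimate holds was counted on some computed cases of the class; for further cases it may hold less often.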